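`CO[C:7]([C:1](C)=[CH2:9])=[CH2:6].[CH2:4]=[O:8]`

Bonds before anything else. C9-C4 forms. C6-O8 forms. Those are the two new bonds. Now the bonds that change their order. C1-C7 rises to a double bond. C9-C1 drops to a single bond. C7-C6 drops to a single bond. C4-O8 drops to a single bond as well.

I check this against the molecules. One partner is `CO[C:7]([C:1](C)=[CH2:9])=[CH2:6]`. C1 carries the methyl group, C7 carries the methoxy group, and C9 and C6 are the two methylene ends. The other partner is `[CH2:4]=[O:8]`, one carbon and one oxygen, nothing else to react. C9 takes the carbon, C6 takes the oxygen. The product is `CO[C:7]1=[C:1](C)[CH2:9][CH2:4][O:8][CH2:6]1`, a six-membered ring with one oxygen in it. The whole step is `CO[C:7]([C:1](C)=[CH2:9])=[CH2:6].[CH2:4]=[O:8]>>CO[C:7]1=[C:1](C)[CH2:9][CH2:4][O:8][CH2:6]1`. Good. I commit to that.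

The saddle point and the minima on both sides were optimised at B3LYP-D3(BJ)/def2-SVP. Every other level is a single point on those geometries. What is open? How does the barrier differ when I go from the geometry's own level to each of the three others? Which way, and by how much? And what does the reaction energy come to at each level?

I need a convention before any energy: unless something else is named, an energy here is an electronic energy at B3LYP-D3(BJ)/def2-SVP in the gas phase, and a barrier is counted from the separated molecules.

Shifts come before barriers. I stay with the same functional name and take the other basis set: set against B3LYP-D3(BJ)/def2-SVP, B3LYP/6-31G(d)//B3LYP-D3(BJ)/def2-SVP raises the barrier, counted from the separated molecules, by 3.9 kcal/mol, both in electronic energy in the gas phase (this shift includes the effect of dropping the dispersion correction). Then the next name in line. Set against B3LYP-D3(BJ)/def2-SVP, PBE0-D3(BJ)/def2-SVP//B3LYP-D3(BJ)/def2-SVP lowers the barrier, counted from the separated molecules, by 2.4 kcal/mol, both in electronic energy in the gas phase. Then the third. Set against B3LYP-D3(BJ)/def2-SVP, ωB97X-D/def2-SVP//B3LYP-D3(BJ)/def2-SVP raises the barrier, counted from the separated molecules, by 3.7 kcal/mol, both in electronic energy in the gas phase.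

Now the barriers themselves, same order of levels, with the geometry's own level at the head. On the geometries optimised at B3LYP-D3(BJ)/def2-SVP, the saddle point's and those of the minima on both sides, the barrier in electronic energy above the separated molecules in the gas phase comes to 19.3 kcal/mol at B3LYP-D3(BJ)/def2-SVP, 23.2 kcal/mol at B3LYP/6-31G(d), 16.9 kcal/mol at PBE0-D3(BJ)/def2-SVP and 23.0 kcal/mol at ωB97X-D/def2-SVP.

The reaction energies get their own paragraph. The geometry's own level gives a -28.0 kcal/mol reaction energy in electronic energy between the separate, relaxed molecules of the two sides at B3LYP-D3(BJ)/def2-SVP in the gas phase. With the other basis set I find a -24.5 kcal/mol reaction energy in electronic energy between the separate, relaxed molecules of the two sides at B3LYP/6-31G(d)//B3LYP-D3(BJ)/def2-SVP in the gas phase. Next in line stands a -36.6 kcal/mol reaction energy in electronic energy between the separate, relaxed molecules of the two sides at PBE0-D3(BJ)/def2-SVP//B3LYP-D3(BJ)/def2-SVP in the gas phase. The remaining single points yield a -33.0 kcal/mol reaction energy in electronic energy between the separate, relaxed molecules of the two sides at ωB97X-D/def2-SVP//B3LYP-D3(BJ)/def2-SVP in the gas phase.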